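The bond that turns joins a triazole nitrogen to a benzene carbon, and we put it on the board twice. First comes case A, `n1[nH][c:8]([n:1](-[c:6]2[cH:9]cc(C)c[c:7]2[CH3:2])[c:5]1-[c:3]1cc(cc[cH:11]1)Cl)=[S:4]`, with N1-C6 as the turning bond. Then comes case B, `c1c(c(NC(=O)C[S:13][c:12]2[n:18]([c:21](nn2)[CH3:19])-[c:20]2[cH:17]ccc[c:16]2[O:15]C)ccc1)Cl`, with N18-C20 in that role. In each the step is a biaryl-type turn through the plane. We take every geometry and every energy from one place. Both geometries and energies were obtained with a neural network potential, OrbMol v2. Before any number appears, we list the neighbours of each axis. Next to the axis of case A, C5 bears an aryl ring, C8 bears a sulfur substituent, C7 bears a methyl group and C9 bears a hydrogen. Around N18-C20 of case B, C12 bears a sulfur substituent, C21 bears a methyl group, C17 bears a hydrogen and C16 bears a methoxy group. Both lists hold a sulfur and a hydrogen, and we now look at the company around them. These molecules differ in more than the groups next to the axis. In case A, S4 is doubly bonded to C8 beside a ring nitrogen carrying hydrogen, the ring on C5 carries chlorine, and a second methyl group sits opposite C6. In case B, S13 links C12 to a chain that runs through an amide to a benzene ring with chlorine on it, and the benzene ring at the axis carries only its methoxy group.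

Where do the edges meet as case A turns? In the flat form of case A C5 lines up with C9, and C8 with C7. The twist of one ring against the other of case A goes from about 75° at the outset to 6° at the top and to about 75° at the finish. The dihedral angle C5-N1-C6-C7 of case A is 176° at the top. We note that C3 starts the ring on C5 and that H9 sits on C9. On the edge where C5 of case A faces C9, the closest contact at the top is C3···H9 at 2.13 Å. On the opposite edge, H2 belongs to the methyl group on C7. At the top, where C8 of case A meets C7, S4···H2 is down to 2.63 Å. Next we check the hinge itself. The angle C5-N1-C6 of case A is 127° at the outset, 124° at the top and 127° at the finish. The group joined through C5-C3 of case A turns as well. Now the energies go up on the board. Barriers count from the first minimum, as gas-phase electronic energy. We write down a barrier of 31.9 kcal/mol for case A. One starting conformer of each molecule was followed. The end minus the start of case A comes to 0.3 kcal/mol, and the two count as level. The potential was fitted to ωB97M-V with def2-TZVPD.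

We walk through case B in the same order. In the flat form of case B C21 lines up with C17, and C12 with C16. The twist of one ring against the other of case B goes from about 80° at the outset to 3° at the top and to about 75° at the finish. The torsion angle C21-N18-C20-C16 of case B measures 179° at the top. Here H19 belongs to the methyl group on C21, and H17 sits on C17. At the top, where C21 of case B meets C17, H19···H17 is down to 1.91 Å. On the opposite edge, O15 is the methoxy oxygen on C16. Where C12 of case B passes C16, the nearest approach is S13···O15 at 2.51 Å. Again we check the hinge, and then the turning bond. At the outset the angle N18-C20-C16 of case B is 119°, at the top 124°, at the finish 119°. N18-C20 of case B reads 1.45 Å at the top, against 1.42 Å at the outset and 1.42 Å at the finish. The energy column for this drawing takes a climb of 23.1 kcal/mol to the saddle point for case B, and beside it we write a return barrier of case B of 21.2 kcal/mol. The step of case B ends 1.9 kcal/mol above its start. Each molecule has one computed transition state here, and others may exist. We set the columns side by side and read across. The barrier of case A is 8.8 kcal/mol higher than that of case B.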